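Notes for later on what "the barrier" means for one saddle point.

Two bonds have to be made in `C1CC1[N+:7](=[CH2:8])[O-:9].C/[N:4]=[CH:1]/CC(F)(F)F>>C[N:4]1[O:9][N:7](C2CC2)[CH2:8][C@@H:1]1CC(F)(F)F`: C8-C1 and O9-N4. No bond is drawn as breaking outright. C8-N7 drops to a single bond, and C1-N4 drops to a single bond. On the left, N7 carries the positive formal charge and the cyclopropyl ring, O9 carries the negative formal charge, and C8 is the methylene end. In the partner, N4 carries the methyl group, and C1 carries a methylene with the trifluoromethyl group on it. Reading the labels around the new ring gives N4, O9, N7, C8, C1, and back to N4. The product `CN1ON(C2CC2)C[C@@H]1CC(F)(F)F` has a five-membered ring, and neither of its nitrogens carries a formal charge.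

As drawn, from left to right, this step is a 1,3-dipolar cycloaddition of a nitrone to an imine.

This way round is one of two ways in which these two partners could add; calculation alone does not settle which way such partners take in an experiment.

Three things stay open. How high does the saddle point stand above the two separated molecules? How far does that number move from one kind of energy to the next? Where does the step end?

The saddle point has the exo shape. Here the level is ωB97M-V/def2-TZVP//B3LYP-D3(BJ)/def2-SVP in the gas phase, energies are told in electronic energy and a barrier is measured from the separated molecules, save where something else is named.

Start from the bare electronic energy: the calculation gives a 20.9 kcal/mol barrier above the separated molecules, in electronic energy at ωB97M-V/def2-TZVP//B3LYP-D3(BJ)/def2-SVP in the gas phase. One rung on, the same saddle point stands at a 22.7 kcal/mol barrier above the separated molecules, in electronic energy with zero-point energy at ωB97M-V/def2-TZVP//B3LYP-D3(BJ)/def2-SVP in the gas phase. The next rung brings a 22.0 kcal/mol barrier above the separated molecules, in enthalpy at ωB97M-V/def2-TZVP//B3LYP-D3(BJ)/def2-SVP in the gas phase. Then comes free energy, with a first entry of a 36.3 kcal/mol barrier above the separated molecules, in free energy (harmonic, 1 atm) at ωB97M-V/def2-TZVP//B3LYP-D3(BJ)/def2-SVP in the gas phase. Written as a shift, at B3LYP-D3(BJ)/def2-SVP in the gas phase, free energy (harmonic, 1 atm) in place of electronic energy raises the barrier, counted from the separated molecules, by 15.4 kcal/mol. Changing the treatment of the low modes gives a 36.8 kcal/mol barrier above the separated molecules, in free energy (low modes after Grimme, 1 atm) at ωB97M-V/def2-TZVP//B3LYP-D3(BJ)/def2-SVP in the gas phase.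

The standard state of a free energy for dissolved species is the reference concentration that every species is taken to have when the free energy is quoted. Taking that reference for the harmonic treatment, the computed figure is a 34.4 kcal/mol barrier above the separated molecules, in free energy (harmonic, 1 M) at ωB97M-V/def2-TZVP//B3LYP-D3(BJ)/def2-SVP in the gas phase. The low-mode treatment on that same reference comes to a 34.9 kcal/mol barrier above the separated molecules, in free energy (low modes after Grimme, 1 M) at ωB97M-V/def2-TZVP//B3LYP-D3(BJ)/def2-SVP in the gas phase. Each of these is a barrier of this one saddle point, and each needs its kind of energy named beside it.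

Last question: where does the step lead? The step has a reaction energy that comes to 13.3 kcal/mol between the minima at the two ends of the path, in electronic energy at B3LYP-D3(BJ)/def2-SVP in the gas phase. The path has a reaction energy that comes to 8.1 kcal/mol between the minima at the two ends of the path, in electronic energy at ωB97M-V/def2-TZVP//B3LYP-D3(BJ)/def2-SVP in the gas phase.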